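The ring to watch: in `C/[C:4](c1ccc([N+](=O)[O-])cc1)=[S+:7]\[O-:6].FC(F)(F)[C:5]#[C:2]C(F)(F)F>>C[C@:4]1(c2ccc([N+](=O)[O-])cc2)[S:7][O:6][C:2](C(F)(F)F)=[C:5]1C(F)(F)F` the five reacting atoms C4, S7, O6, C2 and C5 form a ring at the transition state, and every bond that changes lies on it. Take the left side. `C/[C:4](=[S+:7]\[O-:6])c1ccc([N+](=O)[O-])cc1` holds a chain of three atoms: C4 is double-bonded to S7, and S7 carries O6. As drawn, S7 bears a positive formal charge and O6 a negative one. C4 also carries a methyl group and a phenyl ring with a nitro group para to C4. The other reactant, `FC(F)(F)[C:5]#[C:2]C(F)(F)F`, brings the triple bond C5-C2, with a trifluoromethyl group on each of its carbons.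

What has to happen? The ends of the chain are C4 and O6, and they need new partners. Two bonds form: C4-C5 and O6-C2. The same group stands on C5 and on C2, so swapping those two carbons gives the same connectivity.

Now read the product, `C[C@:4]1(c2ccc([N+](=O)[O-])cc2)[S:7][O:6][C:2](C(F)(F)F)=[C:5]1C(F)(F)F`. Its five-membered ring runs C4, S7, O6, C2, C5 and back to C4. C4-S7 drops to a single bond. C5-C2 is a triple bond on the left of the arrow and a double bond on the right. Nothing breaks as drawn: S7 and O6 stay bonded to each other. The formal charges on S7 and O6 are gone. C4 ends up with four different neighbours, the methyl carbon, the ring carbon, S7 and C5, so it is a stereocentre, drawn with one configuration. The nitro-bearing ring takes part in no bond change.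

Energies are electronic, at B3LYP-D3(BJ)/def2-SVP; the barrier is counted from the complex of the two partners; each number in a solvent rests on single points at the gas-phase geometries and is set against the gas phase; 0.5 kcal/mol or less counts as about the same. How high is the saddle point with the five reacting atoms? The calculation finds a barrier of 14.7 kcal/mol in the gas phase. Acetonitrile raises the barrier by 0.1 kcal/mol in the conductor-like model and lowers it by 0.2 kcal/mol in SMD: both count as about the same as in the gas phase. Toluene leaves the barrier unchanged to the tenth of a kcal/mol in the conductor-like model and leaves it unchanged to the tenth of a kcal/mol in SMD: both count as about the same as in the gas phase. In the conductor-like model the barrier comes out about the same in acetonitrile and in toluene: 0.1 kcal/mol apart. The charges are IAO charges. The labelled atoms are C4 and S7 of the carbon-sulfur double bond, O6 on that sulfur, and the alkyne carbons C5 and C2; at them C4-C5 and O6-C2 form, C4-S7 drops to a single bond, C5-C2 goes from triple to double, and S7-O6 stays drawn as a single bond. The labelled atoms bear 0.28 e less charge, whatever its sign, at the transition state than at the reactant end of the path. Of every 100 steps computed alike whose labelled atoms bear over 0.10 e less charge, signs aside, at the transition state, acetonitrile in the conductor-like model lowers the barrier in 31, leaves it about the same in 35 and raises it in 34: this step is one of the 35 with about the same barrier; in SMD acetonitrile leaves this step's barrier about the same.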